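Look first at what sits on the reacting atoms. The chain `C[N-:1][N+:9]#[C:2]c1ccc([N+](=O)[O-])cc1` offers three atoms: N1 carries a methyl group and a formal minus charge, N9 in the middle carries a formal plus charge and no other group, and C2 carries the nitrophenyl group. Its partner, `C[C:5]#[CH:7]`, is a plain terminal alkyne: C5 carries a methyl group and C7 a hydrogen. The two ends of the chain, N1 and C2, must each find one end of the triple bond, and a five-membered ring closes.

That can happen in two ways, and each way forms two bonds. On the substituted carbon at carbon path, C2-C5 and N1-C7 form: `C[N-:1][N+:9]#[C:2]c1ccc([N+](=O)[O-])cc1.C[C:5]#[CH:7]>>C[n:1]1[n:9][c:2](-c2ccc([N+](=O)[O-])cc2)[c:5](C)[cH:7]1`. The methyl group of C5 then stands in the ring next to C2, in `C[c:5]1[cH:7][n:1](C)[n:9][c:2]1-c1ccc([N+](=O)[O-])cc1`. On the substituted carbon at nitrogen path, C2-C7 and N1-C5 form: `C[N-:1][N+:9]#[C:2]c1ccc([N+](=O)[O-])cc1.C[C:5]#[CH:7]>>C[n:1]1[n:9][c:2](-c2ccc([N+](=O)[O-])cc2)[cH:7][c:5]1C`. Here the methyl group of C5 stands next to the methylated N1, in `Cc1cc(-c2ccc([N+](=O)[O-])cc2)nn1C`. The two products hold the same groups; the ring position of that one methyl group is what differs.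

The forecaster reasoned that the large aryl group on C2 would get in the way of a methyl-bearing C5. The forecaster thought that the methyl group on N1 would be the smaller neighbour for C5. The forecaster argued that the nitro group would pull strongly on the dipole and make its empty orbital the one to watch. It reasoned that this empty orbital would sit mainly on C2, and that the filled orbital of the alkyne would be larger on C7. The forecaster expected that the best overlap would join C2 to C7 and leave C5 to bond to N1. The forecaster expected that the substituted carbon at nitrogen path would have the lower barrier. The forecaster guessed at the size of the gap between the two barriers too.

Unless the sentence names something else, read every energy as electronic energy at ωB97M-V/def2-TZVP on geometries from B3LYP-D3(BJ)/def2-SVP in the gas phase and every barrier as measured from the separated molecules. As for the two barriers, the blind forecast that the substituted carbon at nitrogen path would have the lower barrier holds: the barrier in electronic energy above the separated molecules at ωB97M-V/def2-TZVP//B3LYP-D3(BJ)/def2-SVP in the gas phase on the substituted carbon at carbon path, 8.1 kcal/mol, is higher than that on the substituted carbon at nitrogen path, 6.9 kcal/mol. The blind forecast of 2.5 kcal/mol for the gap by which the substituted carbon at nitrogen path would lie below the other, both barriers taken in electronic energy above the separated molecules at ωB97M-V/def2-TZVP//B3LYP-D3(BJ)/def2-SVP in the gas phase, came out 1.3 kcal/mol too large, which counts as a hit.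

The substituted carbon at nitrogen path is favoured over the substituted carbon at carbon path, of the paths computed, and in the calculation the barrier in electronic energy above the separated molecules at ωB97M-V/def2-TZVP//B3LYP-D3(BJ)/def2-SVP in the gas phase of the substituted carbon at carbon path lies 1.2 kcal/mol above that of the substituted carbon at nitrogen path.

Now to the structures at the top of each path. A chemist wants to know how much of the new bonding is in place there, and how evenly the two ends of the alkyne attach. By bond order is meant the Wiberg bond order in the IAO basis, by charge the IAO charge, at B3LYP-D3(BJ)/def2-SVP. The transition state is early in both paths. On the substituted carbon at nitrogen path, the reacting atoms form a ring of five atoms at the transition state. Set side by side, the mean share of their change in bond order that the two forming bonds have made at the transition state of the substituted carbon at nitrogen path, 15%, and that at the transition state of the substituted carbon at carbon path, 17%, are about the same.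

How evenly do the two new bonds grow on each path? For the pair on the substituted carbon at carbon path, N1-C7 and C2-C5 are about equally far along at the transition state of the substituted carbon at carbon path. Across the two paths, the synchronicity at the transition state of the substituted carbon at carbon path, 0.99, is larger than that at the transition state of the substituted carbon at nitrogen path, 0.83.

Next, the charges on the atoms that meet. At the nitrogen end of the chain, the charge on N1 at the transition state of the substituted carbon at nitrogen path, -0.21 e, is more negative than that at the transition state of the substituted carbon at carbon path, -0.18 e. On the alkyne side, the substituted carbon at nitrogen path shows a charge of -0.26 e on C7 at the transition state of the substituted carbon at nitrogen path and a charge of 0.00 e on C5. The substituted carbon at carbon path shows a charge of -0.22 e on C7 at the transition state of the substituted carbon at carbon path and a charge of -0.05 e on C5.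

Now the two products, with the ring closed. The reaction energy in electronic energy between the separate, relaxed molecules of the two sides at ωB97M-V/def2-TZVP//B3LYP-D3(BJ)/def2-SVP in the gas phase on the substituted carbon at nitrogen path, -117.2 kcal/mol, is lower than that on the substituted carbon at carbon path, -114.3 kcal/mol.

There is a second pair of barriers to read: the barrier in electronic energy above the separated molecules at B3LYP-D3(BJ)/def2-SVP in the gas phase on the substituted carbon at carbon path, 6.2 kcal/mol, is higher than that on the substituted carbon at nitrogen path, 4.4 kcal/mol.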